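Student: Can I say how high this barrier is from the drawing alone, without running the molecule?

What can be said about this barrier before anything is computed for this molecule? Start with what the drawings hold. The reactant is `CN1[C@@H]2C=C[C@H]1C2`, with labels `C[N:8]1[C@H]2C=C[C@@H]1[CH2:9]2`. It is a bicyclic molecule in which the nitrogen N8 carries a methyl group and bridges two ring carbons. The same two carbons are also joined through C9, a saturated carbon that bears H9, and through a carbon-carbon double bond on the other side. The product is `C[NH+:8]1[C@H]2C=C[C@@H]1[CH-:9]2`. Compare the two drawings atom by atom. The carbon skeleton is untouched. H9 has left C9 and now sits on N8, so N8 is drawn with a positive formal charge and C9 with a negative one. Two bonds change: N8-H9 forms and C9-H9 breaks. N8 and C9 are linked through a bridgehead carbon, and the reacting atoms form a ring of four atoms at the transition state.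

How high is the climb for this hydrogen shift? A convention comes before the energies: unless something else is named, an energy here is an electronic energy at ωB97M-V/def2-TZVP on geometries from B3LYP-D3(BJ)/def2-SVP in the gas phase, and a barrier is counted from the minimum at the reactant end of the path. For this molecule the calculation finds a 68.0 kcal/mol barrier in electronic energy above the minimum at the reactant end of the path at ωB97M-V/def2-TZVP//B3LYP-D3(BJ)/def2-SVP in the gas phase. What lies at the far end of the path? There the result is a reaction energy of 61.8 kcal/mol in electronic energy between the minima at the two ends of the path at ωB97M-V/def2-TZVP//B3LYP-D3(BJ)/def2-SVP in the gas phase. On the place of the top along the path, the saddle point is late.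

Now back to your question. Without the molecule's own calculation, one can lean on related reactions. Which reactions count as related, and how many are there?

What makes these reactions one class: N8-H9 forms, and C9-H9 breaks; one reactant molecule; the data set of Grambow, Pattanaik and Green, computed anew at B3LYP-D3(BJ)/def2-SVP. Nothing else is shared by rule. The numbers of the class are counted over 52 of the reactions of this class from the data set of Grambow, Pattanaik and Green that we have computed anew, drawn by lot, each with a path of our own that joins its two ends.

The anchor is a median barrier of the class of 69.9 kcal/mol in electronic energy above the minimum at the reactant end of the path. How wide is the spread around it? One marker of the spread is a 10th-percentile barrier of the class of 63.2 kcal/mol. The other marker is a 90th-percentile barrier of the class of 83.9 kcal/mol.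

How does that serve for our molecule? Here the class card's estimate of 70.0 kcal/mol for the barrier in electronic energy above the minimum at the reactant end of the path at ωB97M-V/def2-TZVP//B3LYP-D3(BJ)/def2-SVP in the gas phase, made without this reaction, came out 2.0 kcal/mol too high. How reliable is such a figure across the set? The test of the card against itself yields a mean absolute error of 6.9 kcal/mol for the card's own estimate of the barrier in electronic energy (the median of the other members), each member left out in turn. As a count, for 13% of the members the left-out estimate lies within two kcal/mol of the calculated barrier.

Can the geometry of the saddle point be estimated the same way? For the bond to nitrogen, the class card's estimate of 1.18 Å for N8-H9 at the transition state, made without this reaction, came out 0.01 Å too long. For the bond to carbon, the class card's estimate of 1.39 Å for C9-H9 at the transition state, made without this reaction, came out 0.23 Å too short. The optimised saddle point of this reaction has N8-H9 at 1.17 Å and C9-H9 at 1.62 Å at the transition state.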